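`C[C:3]1(C)[NH:2][CH:5](O)[C:4]1(C)C`

Two methyl groups sit on C3, two on C4 and a hydroxyl group on C5 in the reaction `C[C:3]1(C)[NH:2][CH:5](O)[C:4]1(C)C>>C[C:3](C)=[NH:2].C[C:4](C)=[CH:5]O`. The bonds that change in this step: a carbon-carbon bond breaks, a carbon-nitrogen bond breaks, a carbon-carbon single bond becomes a double bond and a carbon-nitrogen single bond becomes a double bond; the members of its class, steps that start from one molecule, drawn from two public data sets and recomputed here, share this pattern. Of a structure only the changing bonds, and which of them have an atom in common, decide on membership; 9 non-hydrogen atoms is the largest member's size. The reactant `C[C:3]1(C)[NH:2][CH:5](O)[C:4]1(C)C` is one molecule with a saturated four-membered ring that runs from N2 through C3, C4 and C5 and back to N2. N2 carries one hydrogen and stands between the ring carbons C3 and C5. C3 and C4 carry no hydrogen: each is bonded to two methyl carbons and to two ring atoms. C5 carries one hydrogen and is bonded to two heteroatoms, the ring nitrogen and the hydroxyl oxygen. No atom of the reactant or of the two products carries a formal charge. In this step C3-C4 breaks and C5-N2 breaks; these two ring bonds have no atom in common, and the ring comes apart into two molecules. The reacting atoms N2, C3, C4 and C5 form a ring of four atoms at the saddle point. The products are the imine `C[C:3](C)=[NH:2]`, in which C3-N2 is the new double bond and N2 bears one hydrogen, and the enol `C[C:4](C)=[CH:5]O`, in which C4-C5 is the new double bond and C5 bears the hydroxyl group and one hydrogen. The two barriers are taken from the minimum at the reactant end of the path; one level serves throughout, B3LYP-D3(BJ)/def2-SVP, for geometries and harmonic frequencies too; free energies are for an ideal gas at 1 atm, 298.15 K; in this class one molecule passes through the saddle point. From electronic to Gibbs free energy a barrier adds three changes: zero-point energy, thermal enthalpy, and entropy times minus the temperature. In electronic energy the barrier is 74.8 kcal/mol, in free energy 70.7 kcal/mol: this step's correction comes to -4.1 kcal/mol. The entropy term alone comes to -1.0 kcal/mol: a single molecule keeps its translation and nearly all its rotation on the way to the saddle point. Among 77 steps of this class the correction runs from -4.7 kcal/mol to -2.2 kcal/mol in four cases of five, with -3.5 kcal/mol as its median; the step told here lies inside that range. For a further step of the class: its electronic barrier less 3.5 kcal/mol, margin 1.3 kcal/mol: enough in at least four of five counted steps. Applied here the rule yields 71.3 kcal/mol, the calculation 70.7 kcal/mol; that leaves 0.6 kcal/mol, which is inside the margin.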